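What has to be made and what has to be broken in `CO[B:9](OC)[CH2:2]/[CH:1]=[CH:8]/c1cc(F)cc(F)c1>>CO[B:9](OC)[C@@H:8](c1cc(F)cc(F)c1)[CH:1]=[CH2:2]`?

The bond B9-C8 forms and the bond B9-C2 breaks. As drawn, from left to right, this step is a 1,3-borotropic shift of an allylboron compound.

Let us read both molecules atom by atom, starting on the left with `CO[B:9]([CH2:2]/[CH:1]=[CH:8]/c1cc(F)cc(F)c1)OC`. The boron atom, B9, carries two methoxy groups through their oxygen atoms and one carbon, C2. That carbon is a methylene group with two hydrogens, and its other neighbour is C1. C1 holds one hydrogen and is joined to C8 by the double bond of the reactant. This double bond is drawn trans, with C2 on one side and the aromatic ring on the other. C8 holds one hydrogen and that ring, a benzene ring with two fluorine atoms, each meta to the ring carbon bonded to C8.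

On the right stands `[CH2:2]=[CH:1][C@@H:8]([B:9](OC)OC)c1cc(F)cc(F)c1`. Its boron atom has C8 as its one carbon partner. C2-C1 rises to a double bond and C1-C8 drops to a single bond. C2 is now a terminal methylene group, with two hydrogens and a double bond to C1, and these two carbons make up a vinyl group on C8. C8 has four different partners in this molecule: B9, C1, the fluorinated ring and one hydrogen. It is a stereocentre, and the drawing gives it one definite configuration.

Electronic energies in the gas phase are used throughout; only the level of the energy changes: the geometries are those of B3LYP-D3(BJ)/def2-SVP; reaction energies are differences between the reactant and the product, each at its lowest located minimum. This step's reaction energy reads 8.2 kcal/mol at B3LYP/def2-SVP and 5.2 kcal/mol at B3LYP-D3(BJ)/def2-SVP: a shift of -3.0 kcal/mol. In this class, with 211 steps counted, the median shift is -1.9 kcal/mol, with eight of ten between -2.9 kcal/mol and -0.8 kcal/mol; this step is among those counted and lies under that span. As to a further step of the class, take 1.9 kcal/mol off its reaction energy at B3LYP/def2-SVP to estimate the one at B3LYP-D3(BJ)/def2-SVP, with a margin of 1.1 kcal/mol (how far the span above reaches from its median); such a margin covers the move from one level to the other and says nothing of the error left at the second. For this step the rule yields 8.2 kcal/mol less 1.9 kcal/mol, that is 6.3 kcal/mol; the value computed at B3LYP-D3(BJ)/def2-SVP is 5.2 kcal/mol, 1.1 kcal/mol away, inside the margin; since the margin is the span's longer side, a step beyond the end nearer the median can still lie inside it.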